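Across `C[C:6]#[N+:7][N-:8]/[C:9](C)=[N:5]/c1ccc([N+](=O)[O-])cc1>>C[c:6]1[n:7][n:8][c:9](C)[n:5]1-c1ccc([N+](=O)[O-])cc1` the bond to be made is C6-N5, and the bonds that change their drawn order while staying in place are C6-N7, N8-C9 and C9-N5. The step drawn here, read from left to right, is a ring closure of an N-imidoyl nitrile imine to a 4H-1,2,4-triazole.

The reactant is an open chain, and five of its atoms carry the change: C6, N7, N8, C9 and N5, bonded in that sequence. C6 stands at one end of this chain and bears a methyl group. A triple bond joins it to N7, which carries the formal positive charge and has no substituent beyond its two neighbours in the chain. N8 carries the formal negative charge and is likewise bonded only to its two chain neighbours, N7 and C9. C9 bears the second methyl group and is joined by a double bond to N5. N5 stands at the other end of the chain and bears a phenyl ring, with a nitro group para to N5 on that ring. The two chain ends are C6 and N5, so a bond between them closes a ring.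

The product holds a five-membered ring of three nitrogens and two carbons. In this ring N5 is bonded to both C6 and C9, and N7 and N8 are adjacent ring nitrogens without substituents. The formal charges on N7 and N8 are gone in the product, where the only formal charges left stand in the nitro group. Written with localised bonds, the ring shows each of the other changes. C6-N7, a triple bond in the reactant, drops to a double bond. C9-N5 drops to a single bond. N8-C9 rises to a double bond. N5 thus ends up bonded to three carbons: C6, C9 and the phenyl carbon that it held from the start. The two methyl groups flank N5 in the product, one on each ring carbon. The phenyl ring and its nitro group stand on N5 in both structures, as do the methyl groups on C6 and C9.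

Counted from the minimum at the reactant end of the path, the energies are electronic, at B3LYP-D3(BJ)/def2-SVP in the gas phase; how far a bond has come is measured by the share made of its change in Wiberg bond order from end to end of the path. The step has a barrier of 5.8 kcal/mol and a reaction energy of -46.8 kcal/mol. The saddle point in numbers: C6-N5 2.44 Å (bond order 0.18). The forming bond has come 11% of its way at the saddle point; the 39 steps of its class computed alike show a median of 11%, eight of ten between 10% and 12%: this step lies at that median. Cut in two at their median reaction energy, -50.8 kcal/mol, these steps stand so: the more downhill half has its saddle points at a median of 11%, the other half at 11%: within a point of each other: in this class the two halves do not part; this step is of the less downhill half. Beside two other classes computed alike, from the most downhill on, each with its median reaction energy and the median of how far the bonds have come at its saddle points: this step's own class, 39 steps: -50.8 kcal/mol, 11%; 82 steps of the kind a transfer of two hydrogens from an amine borane to an imine: -20.6 kcal/mol, 38%; 189 steps of the kind a loss of dihydrogen from a five-membered ring (a 1,4-elimination across the ring): +10.5 kcal/mol, 47%. On a next step of this step's class allow for one point to either side of the class's median: eight of ten or more of its steps lie within that. B3LYP-D3(BJ)/def2-SVP puts this step's reaction energy too high: on the same geometries ωB97M-V/def2-TZVP gives -54.4 kcal/mol. At ωB97M-V/def2-TZVP the median reaction energy for this step's class would be about -59 kcal/mol in place of -50.8 kcal/mol.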